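Notes to self, on the cyclopropyl diene and the fluorinated aldehyde. Start with what sits where. In `C1CC1/[CH:3]=[CH:8]/[CH:6]=[CH2:2]` a cyclopropyl group hangs on C3, one end of the four-carbon chain, and the other end, C2, is a bare methylene. In `O=C[C:7](F)=[CH2:5]` C7 carries both a fluorine and the formyl group, and C5 is a bare methylene end.

The whole step as drawn: `C1CC1/[CH:3]=[CH:8]/[CH:6]=[CH2:2].O=C[C:7](F)=[CH2:5]>>O=C[C@@:7]1(F)[CH2:2][CH:6]=[CH:8][C@@H:3](C2CC2)[CH2:5]1`. As drawn, from left to right, this step is a Diels-Alder reaction. C2-C7 forms and C3-C5 forms, the two new bonds. C6-C8 rises to a double bond, while C2-C6, C8-C3 and C7-C5 each drop to a single bond. The product `O=C[C@@]1(F)CC=C[C@@H](C2CC2)C1` holds a ring of six carbons. At the transition state the reacting atoms form a ring of six atoms, endo with formyl as the reference group, and s-cis at the carbonyl.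

What should the structures alone suggest? The forecaster reasoned that the cyclopropyl group would raise the reactivity of the diene. It thought the aldehyde group would polarize the alkene. The forecaster judged that the fluorine and the cyclopropyl group would get in the way of the approach. A quaternary carbon at C7 should cost extra energy too. The forecaster expected a barrier somewhat above that of a plain diene with the plain aldehyde. It expected a strongly negative reaction energy, since two pi bonds would be exchanged for two sigma bonds, and it thought the fluorinated quaternary carbon would reduce this only slightly.

Now the energies. The level is ωB97M-V/def2-TZVP//B3LYP-D3(BJ)/def2-SVP in the gas phase, the energies are given in electronic energy and a barrier is counted from the separated molecules, unless something else is named. This step has a barrier that comes to 17.2 kcal/mol in electronic energy above the separated molecules at ωB97M-V/def2-TZVP//B3LYP-D3(BJ)/def2-SVP in the gas phase. The blind forecast of 18.5 kcal/mol for the barrier in electronic energy above the separated molecules at ωB97M-V/def2-TZVP//B3LYP-D3(BJ)/def2-SVP in the gas phase turned out 1.3 kcal/mol too high, which counts as a hit.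

That count begins at the separated molecules. The two partners also form a complex at the reactant end of the path, and from that minimum the step has a barrier that comes to 19.4 kcal/mol in electronic energy above the complex of the two partners at ωB97M-V/def2-TZVP//B3LYP-D3(BJ)/def2-SVP in the gas phase. Counted from the complex of the two partners the barrier in electronic energy at B3LYP-D3(BJ)/def2-SVP in the gas phase is 3.7 kcal/mol higher than counted from the separated molecules. One caution: in a basis of this size each partner borrows the other's basis functions once the two are close, which lowers the complex and the transition state by a few kcal/mol against the separated molecules (basis-set superposition).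

Next question: what happens when the geometries stay fixed and only the method changes? On the geometries optimised at B3LYP-D3(BJ)/def2-SVP, the saddle point's and those of the minima on both sides, the barrier in electronic energy above the separated molecules in the gas phase comes to 10.5 kcal/mol at B3LYP-D3(BJ)/def2-SVP, 14.1 kcal/mol at M06-2X/6-311+G(d,p), 16.2 kcal/mol at M06-2X/def2-TZVP, 16.1 kcal/mol at ωB97X-D/6-311+G(d,p) and 17.2 kcal/mol at ωB97M-V/def2-TZVP. Going from B3LYP-D3(BJ)/def2-SVP to M06-2X/6-311+G(d,p)//B3LYP-D3(BJ)/def2-SVP, in electronic energy in the gas phase, raises the barrier, counted from the separated molecules, by 3.6 kcal/mol. Next, going from B3LYP-D3(BJ)/def2-SVP to M06-2X/def2-TZVP//B3LYP-D3(BJ)/def2-SVP, in electronic energy in the gas phase, raises the barrier, counted from the separated molecules, by 5.7 kcal/mol. Then going from B3LYP-D3(BJ)/def2-SVP to ωB97X-D/6-311+G(d,p)//B3LYP-D3(BJ)/def2-SVP, in electronic energy in the gas phase, raises the barrier, counted from the separated molecules, by 5.6 kcal/mol.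

Continuum models of a solvent come last. At B3LYP-D3(BJ)/def2-SVP, in electronic energy, a conductor-like polarizable continuum model of toluene in place of the gas phase moves the barrier, counted from the separated molecules, by 0.3 kcal/mol: the two values count as about the same, and at B3LYP-D3(BJ)/def2-SVP, in electronic energy, the SMD (solvation model based on density) continuum model of toluene in place of the gas phase moves the barrier, counted from the separated molecules, by 0.1 kcal/mol: the two values count as about the same. With the other solvent, at B3LYP-D3(BJ)/def2-SVP, in electronic energy, a conductor-like polarizable continuum model of acetonitrile in place of the gas phase moves the barrier, counted from the separated molecules, by 0.6 kcal/mol: the two values count as about the same, and at B3LYP-D3(BJ)/def2-SVP, in electronic energy, the SMD (solvation model based on density) continuum model of acetonitrile in place of the gas phase moves the barrier, counted from the separated molecules, by 0.6 kcal/mol: the two values count as about the same.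

That leaves where the step ends up. The path carries a -45.5 kcal/mol reaction energy in electronic energy between the minima at the two ends of the path at ωB97M-V/def2-TZVP//B3LYP-D3(BJ)/def2-SVP in the gas phase. The geometry's own level gives a -40.4 kcal/mol reaction energy in electronic energy between the minima at the two ends of the path at B3LYP-D3(BJ)/def2-SVP in the gas phase. The separate molecules show a -47.7 kcal/mol reaction energy in electronic energy between the separate, relaxed molecules of the two sides at ωB97M-V/def2-TZVP//B3LYP-D3(BJ)/def2-SVP in the gas phase. The blind forecast of -40.0 kcal/mol for the reaction energy in electronic energy between the separate, relaxed molecules of the two sides at ωB97M-V/def2-TZVP//B3LYP-D3(BJ)/def2-SVP in the gas phase turned out 7.7 kcal/mol too high.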